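`COc1ccccc1[C:2](=[O:5])[CH2:6][SiH:4](C)C`

One bond has to be made and one broken at Si4 in `COc1ccccc1[C:2](=[O:5])[CH2:6][SiH:4](C)C>>COc1ccccc1[C:2]([O:5][SiH:4](C)C)=[CH2:6]`. Si4-O5 forms. Si4-C6 breaks. As drawn, from left to right, this step is a 1,3-shift of a silyl group from carbon to oxygen. The reactant `COc1ccccc1[C:2](=[O:5])[CH2:6][SiH:4](C)C` is a ketone with a silicon atom one carbon away from the carbonyl group. Its carbonyl carbon C2 carries a double bond to O5 and two single bonds, one to a benzene ring and one to the methylene carbon C6. That ring is six-membered and carries a methoxy group on the ring carbon next to the one bonded to C2. C6 bears two hydrogens besides its bonds to C2 and to Si4. Si4 bears one hydrogen and two methyl groups in addition to C6. O5 is a terminal atom in the reactant, bonded to C2 alone, and Si4 has no bond to oxygen there. The hydrogen and the two methyl groups on Si4 appear unchanged on both sides of the arrow, as do the methoxy group and the benzene ring: the drawn change is confined to Si4, O5, C2 and C6. No charge is drawn on any atom on either side, and the step has one molecule on the left and one on the right. In the product `[CH2:6]=[C:2]([O:5][SiH:4](C)C)c1ccccc1OC`, C6-C2 rises to a double bond and C2-O5 drops to a single bond, and the new bond Si4-O5 makes O5 the link between C2 and Si4. C6 is now a terminal methylene end, bearing its two hydrogens and C2 alone, and C2 bears the benzene ring, O5 and C6. Geometries from B3LYP-D3(BJ)/def2-SVP; on them electronic energies in the gas phase, barriers from the reactant at its lowest located minimum. 33.4 kcal/mol at B3LYP-D3(BJ)/def2-SVP, 29.7 kcal/mol at ωB97M-V/def2-TZVP: this step's barrier moves by -3.7 kcal/mol between the two. The class's own record, 83 steps computed alike: a median move of -3.5 kcal/mol, eight of ten from -4.1 kcal/mol to -2.8 kcal/mol: this step lies inside that span. A next step of this class computed alike: its barrier at B3LYP-D3(BJ)/def2-SVP plus the class's median, give or take 0.7 kcal/mol, is what to expect at ωB97M-V/def2-TZVP: it held in eight of ten or more of these steps. On this step itself 33.4 kcal/mol with the median added gives 29.9 kcal/mol, 0.2 kcal/mol from the 29.7 kcal/mol at ωB97M-V/def2-TZVP: within that allowance; taken as it is, the barrier at B3LYP-D3(BJ)/def2-SVP misses that at ωB97M-V/def2-TZVP by 3.7 kcal/mol; this step is one of the 83 steps counted.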